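Let us start with what the forecaster has on the board and what it lacks. It has the two drawn structures, `C=[CH:4][C:1]1(N(C)N)[C:8](=O)[CH2:6]1` and `C=[CH:4][C:8](=O)[C:1](N(C)N)=[CH2:6]`, the list of bonds that change, the level and the medium. It has no energy, no length and no bond order from any calculation.

We read the drawings ourselves. The reactant is a three-membered ring made of C1, C8 and C6. C8 carries the carbonyl oxygen, C6 is a methylene carbon, and C1 bears both the vinyl group, through C4, and the hydrazinyl nitrogen. In the product the ring is gone. C8-C4 forms, C1-C4 breaks, C8-C6 breaks, and C1-C6 rises to a double bond. So the vinyl group moves from C1 to its neighbour C8 while the ring opens. The reacting atoms C1, C4, C8 and C6 make up a ring of four atoms at the transition state.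

Now the reasoning from the structures alone. The forecaster reasoned that the nitrogen lone pair on C1 would steady positive charge there as the vinyl group departs. It reasoned that the carbonyl oxygen would take up electron density as the ring bond to C6 gives way. The forecaster thought that opening the small ring would supply a driving force, and that this should work with the nitrogen to keep the barrier down. It argued that reorganising three bonds in one step should push the other way, so it expected a barrier of middling height. For C8-C4 the forecaster pictured the vinyl group bridging C1 and C8, so the new bond should still be long at the transition state. For C8-C6 it expected a bond stretched past a normal single bond yet still partly intact, since the ring bond should yield once the oxygen accepts charge. With both changes partly made, the transition state was expected to sit midway along the path.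

We turn to the geometry of the saddle point, beginning with the new bond. The optimised structure has C8-C4 at 1.79 Å at the transition state, on its way to C8-C4 at 1.49 Å at the product end of the path. The blind forecast of 2.15 Å for C8-C4 at the transition state is 0.36 Å longer than the calculated value.

Next the ring bond. It starts with C8-C6 at 1.47 Å at the reactant end of the path, and the saddle point shows C8-C6 at 2.29 Å at the transition state. For this distance, the forecast of 2.05 Å for C8-C6 is 0.24 Å shorter than the calculated value.

The third bond, the one the vinyl group leaves, goes from C1-C4 at 1.49 Å at the reactant end of the path to C1-C4 at 1.75 Å at the transition state.

How far has each bond come? A word on definitions: charges are IAO charges and bond orders are Wiberg bond orders in the IAO basis, at B3LYP-D3(BJ)/def2-SVP. In these terms C8-C6 has made 74% of its change in bond order at the transition state, while C8-C4 has made 43% of its change in bond order. For the departing bond, C1-C4 has made 40% of its change in bond order. As for the sequence, along the path C8-C4 lags behind C8-C6, and along the path C8-C6 changes before C1-C4. Over all of them, the three forming and breaking bonds have made 52% of their change in bond order on average at the transition state. On the place of the saddle point along the path, the blind forecast that the transition state would be central holds: the transition state is central.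

That leaves the energies, and we fix the convention: energies are given in electronic energy at M06-2X/def2-TZVP//B3LYP-D3(BJ)/def2-SVP in the gas phase, unless something else is named, and a barrier is counted from the minimum at the reactant end of the path. The two ends of the path are linked by a reaction energy in electronic energy between the minima at the two ends of the path at M06-2X/def2-TZVP//B3LYP-D3(BJ)/def2-SVP in the gas phase that comes to -24.5 kcal/mol. The climb to the saddle point comes out as a barrier in electronic energy above the minimum at the reactant end of the path at M06-2X/def2-TZVP//B3LYP-D3(BJ)/def2-SVP in the gas phase that comes to 61.3 kcal/mol. Set against this number, the blind forecast of 24.0 kcal/mol for the barrier in electronic energy above the minimum at the reactant end of the path at M06-2X/def2-TZVP//B3LYP-D3(BJ)/def2-SVP in the gas phase lies 37.3 kcal/mol under the calculated value.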